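The bonds to be made and changed run between the labelled atoms of `C/[N+:8]([CH2-:1])=[CH:5]\C#N.O=[N+]([O-])[CH:7]=[CH2:9]>>C[N:8]1[CH2:1][CH2:9][C@@H:7]([N+](=O)[O-])[C@H:5]1C#N`. As drawn, from left to right, this step is a 1,3-dipolar cycloaddition of an azomethine ylide to an alkene. Two bonds have to be made, C5-C7 and C1-C9, and each links a carbon of one molecule to a carbon of the other. No bond breaks in the structures as drawn. The molecule `[CH2-:1]/[N+:8](C)=[CH:5]/C#N` supplies C1 and C5, the two carbon atoms flanking N8. N8 carries the methyl group and the formal positive charge, and it is doubly bonded to C5. C5 bears one hydrogen and the cyano group, while C1 is a methylene carbon with the formal negative charge. The molecule `[CH2:9]=[CH:7][N+](=O)[O-]` is nitroethene and supplies C7 and C9, the two atoms of its carbon-carbon double bond. C7 bears the nitro group and one hydrogen, and C9 is a terminal methylene carbon with two hydrogens. C7-C9 drops to a single bond. The cyano, nitro and methyl groups stay on the atoms that bear them on both sides of the reaction. The product `C[N:8]1[CH2:1][CH2:9][C@@H:7]([N+](=O)[O-])[C@H:5]1C#N` is a pyrrolidine, a five-membered ring of N8, C1, C9, C7 and C5. N8 is now a neutral ring nitrogen with the methyl group, joined by single bonds to C1 and C5. C1 and C9 are adjacent methylene groups of the ring, and C5 and C7 are adjacent new stereocentres. The transition state of this step has the endo shape. Electronic energies in the gas phase, barriers from the complex of the two partners; both levels on geometries from B3LYP-D3(BJ)/def2-SVP. Counted from the separated molecules this step's barrier at B3LYP-D3(BJ)/def2-SVP is negative, -9.4 kcal/mol: the two first bind to a complex 10.0 kcal/mol below them, and the saddle point still lies below where they started; so the barriers here count from that complex. Keep basis-set superposition in mind: with a double-zeta basis, partners that sit close use each other's basis functions, so the complex and the saddle point both come out a few kcal/mol too low relative to the separated molecules. This step's barrier reads 0.6 kcal/mol at B3LYP-D3(BJ)/def2-SVP and 1.7 kcal/mol at ωB97M-V/def2-TZVP, a move by +1.1 kcal/mol. The 308 steps of its class computed alike show +1.5 kcal/mol in the median for that change, eight of ten between +0.4 kcal/mol and +2.5 kcal/mol: this step lies inside that span. For a next step of this class computed alike: add the class's median to the barrier at B3LYP-D3(BJ)/def2-SVP and allow for 1.1 kcal/mol: in eight of ten or more of these steps the sum lay that near the barrier at ωB97M-V/def2-TZVP. For this step too the sum came within the allowance: 2.1 kcal/mol, 0.4 kcal/mol from its barrier at ωB97M-V/def2-TZVP; without the median added the miss is 1.1 kcal/mol; this step is itself among the 308 steps counted.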